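As drawn in `CO[C@@H:5]([CH:2]=[CH2:6])[CH2:7][C:4](c1ccccc1)=[CH2:3]>>CO/[CH:5]=[CH:2]/[CH2:6][CH2:3][C:4](c1ccccc1)=[CH2:7]`, a methoxy group sits on C5, one of the two carbons of the bond that must break. C5 also carries the vinyl unit of C2 and C6, and through C7 it is joined to C4, which bears the phenyl group and the methylene end C3.

The step drawn here, read from left to right, is a Cope rearrangement.

C6-C3 forms and C5-C7 breaks. C2-C5 rises to a double bond, as does C7-C4, while C6-C2 and C4-C3 drop to single bonds. On the product side the methoxy group stays on C5, and C4 keeps the phenyl group, with C7 as its methylene end. At the transition state the reacting atoms form a ring of six atoms, in the boat shape.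

The forecaster judged a boat path to cost more than a chair path. It expected the phenyl group on C4 to stabilise the transition state through developing radical character. It reasoned that the methoxy group on C5 would stabilise that end and lower the barrier further. For the reaction energy, the forecaster reasoned that phenyl conjugation would persist on both sides and would shift nothing. It expected the conjugated enol ether and the internal trans alkene to push the product downhill.

Unless something else is named, an energy here is an electronic energy at ωB97M-V/def2-TZVP on geometries from B3LYP-D3(BJ)/def2-SVP in the gas phase, and a barrier is counted from the reactant at its lowest located minimum.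

The calculation gives a barrier in electronic energy above the reactant at its lowest located minimum at ωB97M-V/def2-TZVP//B3LYP-D3(BJ)/def2-SVP in the gas phase that comes to 43.4 kcal/mol. The blind forecast of 36.0 kcal/mol for the barrier in electronic energy above the reactant at its lowest located minimum at ωB97M-V/def2-TZVP//B3LYP-D3(BJ)/def2-SVP in the gas phase was 7.4 kcal/mol too low.

Zero-point energy is the vibrational energy that a molecule retains even at absolute zero. This term brings a barrier in electronic energy with zero-point energy above the reactant at its lowest located minimum at ωB97M-V/def2-TZVP//B3LYP-D3(BJ)/def2-SVP in the gas phase that comes to 42.5 kcal/mol. Enthalpy yields a barrier in enthalpy above the reactant at its lowest located minimum at ωB97M-V/def2-TZVP//B3LYP-D3(BJ)/def2-SVP in the gas phase that comes to 41.9 kcal/mol. Free energy comes next, with a barrier in free energy (harmonic, 1 atm) above the reactant at its lowest located minimum at ωB97M-V/def2-TZVP//B3LYP-D3(BJ)/def2-SVP in the gas phase that comes to 44.4 kcal/mol. The treatment of low modes is a further choice, and it yields a barrier in free energy (low modes after Grimme, 1 atm) above the reactant at its lowest located minimum at ωB97M-V/def2-TZVP//B3LYP-D3(BJ)/def2-SVP in the gas phase that comes to 43.6 kcal/mol. The standard state is the last choice here, with a barrier in free energy (low modes after Grimme, 1 M) above the reactant at its lowest located minimum at ωB97M-V/def2-TZVP//B3LYP-D3(BJ)/def2-SVP in the gas phase that comes to 43.6 kcal/mol.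

A second starting point remains, the structure to which the path itself descends on the reactant side. From there the calculation finds a barrier in electronic energy above the minimum at the reactant end of the path at ωB97M-V/def2-TZVP//B3LYP-D3(BJ)/def2-SVP in the gas phase that comes to 41.2 kcal/mol.

The step ends with a reaction energy of -5.3 kcal/mol in electronic energy between the minima at the two ends of the path at ωB97M-V/def2-TZVP//B3LYP-D3(BJ)/def2-SVP in the gas phase. It also shows a reaction energy of -6.4 kcal/mol in electronic energy between the minima at the two ends of the path at B3LYP-D3(BJ)/def2-SVP in the gas phase. The molecules have a reaction energy of -3.1 kcal/mol in electronic energy between the separate, relaxed molecules of the two sides at ωB97M-V/def2-TZVP//B3LYP-D3(BJ)/def2-SVP in the gas phase. The blind forecast of -7.0 kcal/mol for the reaction energy in electronic energy between the separate, relaxed molecules of the two sides at ωB97M-V/def2-TZVP//B3LYP-D3(BJ)/def2-SVP in the gas phase was 3.9 kcal/mol too low.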